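Every bond survives this step: the atoms keep their partners, and each molecule ends with the drawing it began with. On the board we put `Clc1cccc(-c2cc[c:2]([C:3]([N:5]3[CH:1]4CCN(CC4)C[CH2:4]3)=[O:6])o2)c1`, compound P, and beside it `O=C(Nc1ccccc1)c1cc2n(n1)CC[CH2:11][N:9]([C:8](=[O:10])[c:12]1ccncn1)[CH2:7]2`, compound Q. The neural network potential OrbMol v2 provided both energies and geometries. We read the axes first: C3-N5 in compound P, C8-N9 in compound Q. The step, each time, is a turn around the bond from carbon to nitrogen in a tertiary amide. In both drawings the carbonyl carbon carries an aromatic ring, and the amide nitrogen belongs to a seven-membered ring. The neighbours differ, though. C3 holds C2 of a furan ring, while C8 holds C12 of a pyrimidine ring. N5 sits in a bicyclic cage, between C1, a bridgehead methine, and C4, a methylene. N9 sits between two methylenes, C7 and C11, and C7 is bonded to a pyrazole ring. These molecules differ in more than the groups next to the axis. Further out, the furan ring of compound P bears a chlorophenyl group, and the pyrazole ring of compound Q bears a phenylamide group.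

We take compound P first and walk it over the top. The side of O6 of compound P is held by C1 at the outset and by C4 at the finish. The torsion angle O6-C3-N5-C4 of compound P goes from about 170° at the outset to 64° at the top and to about 0° at the finish. The dihedral angle O6-C3-N5-C1 of compound P is about -10° at the outset, -65° at the top and about -160° at the finish. At the top C1 and C4 of compound P straddle the carbonyl plane and lean toward O6. C3-N5 of compound P moves from 1.36 Å through 1.43 Å at the top to 1.36 Å. What does the nitrogen do on the way up? The total of the bond angles around N5 of compound P reads about 335° at the top, against 360° at the outset and 358° at the finish. Now we look at the other two bonds at the carbonyl carbon. C3-O6 of compound P reads 1.21 Å at the top, against 1.22 Å at the outset and 1.22 Å at the finish, and C3-C2 of compound P reads 1.47 Å at the top, against 1.49 Å at the outset and 1.49 Å at the finish. Does the furan ring stay still meanwhile? The group joined through C3-C2 of compound P turns as well. The measure is gas-phase electronic energy, from the starting minimum. We write down a barrier of 14.0 kcal/mol for compound P. One starting conformer of each molecule was followed. The end minus the start of compound P comes to 0.2 kcal/mol, and the two count as level.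

Now we walk compound Q, with its pair of methylenes at the nitrogen. C11 and C7 of compound Q trade places: C11 is on the side of O10 at the outset, C7 at the finish. At the top C8-N9 of compound Q comes to 1.42 Å; it is 1.36 Å at the outset and 1.36 Å at the finish. And the pyrimidine ring? C8-C12 of compound Q turns as well on the way. The board then gets a climb of 19.1 kcal/mol to the saddle point for compound Q. The step of compound Q ends 1.5 kcal/mol above its start. Each molecule has one computed transition state here, and others may exist. We set the two paths side by side on the board. The potential stands in for ωB97M-V/def2-TZVPD. Now we subtract one climb from the other. The barrier of compound Q is 5.1 kcal/mol higher than that of compound P.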